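`C[N-:5][N+:2]#[C:8]C(F)(F)F.C[C:6]([N+](=O)[O-])=[CH2:7]`

I start with the bonds. C8-C6 forms. N5-C7 forms. That is the whole list of new bonds, and nothing is marked as breaking. The two partners are `C[N-:5][N+:2]#[C:8]C(F)(F)F` and `C[C:6]([N+](=O)[O-])=[CH2:7]`, and the product is `C[N:5]1[N:2]=[C:8](C(F)(F)F)[C@:6](C)([N+](=O)[O-])[CH2:7]1`.

I read the atoms one by one. N5 carries a methyl group and a formal negative charge. N2 sits beside it with a formal positive charge and is drawn with a triple bond to C8. C8 carries the trifluoromethyl group. In the alkene, C6 holds a methyl group and the nitro group, and C7 is the methylene end. I join the ends. C8 goes to C6, N5 goes to C7, so a ring closes. I count it in the product: N5, N2, C8, C6, C7. Five atoms. In that ring C8-N2 is drawn as a double bond where it was triple. C6-C7 drops to a single bond. C6 ends up with four different neighbours, as a stereocentre.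

Now my questions. Do the two new bonds change together or one after the other? Where on the path does the transition state lie? How high is the climb? I commit to nothing yet. I walk the path.

Two conventions, stated once. On the bookkeeping of bonds, the bond orders are of Wiberg's kind, in the IAO basis. On energies, what follows is electronic energy at B3LYP-D3(BJ)/def2-SVP in the gas phase wherever nothing else is named, with each barrier counted from the complex of the two partners.

I begin near the reactant end. What I want to see there is the gap between C8 and C6, the gap between N5 and C7, and the price paid at that spot. In the calculation, at 26% of the stretch of the path in which the bonds change the electronic energy at B3LYP-D3(BJ)/def2-SVP in the gas phase is 9.7 kcal/mol above the complex of the two partners, with C8-C6 at 2.49 Å (bond order 0.13), N5-C7 at 2.43 Å (0.16).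

Next I ask for the top. I place it on the path: the transition state lies at 37% of the stretch of the path in which the bonds change. The reacting atoms form a ring of five atoms there. The climb to this point comes out as a barrier of 10.5 kcal/mol in electronic energy above the complex of the two partners at B3LYP-D3(BJ)/def2-SVP in the gas phase. Beside it I set the second treatment on the same geometry, a barrier of 12.7 kcal/mol in electronic energy above the complex of the two partners at ωB97M-V/def2-TZVP//B3LYP-D3(BJ)/def2-SVP in the gas phase.

I move on, past the top, toward the product end. The things to look at stay the same: the two distances at the ends of the ring, their bond orders, and where the energy stands against the starting complex. Computed there, at 74% of the stretch of the path in which the bonds change the electronic energy at B3LYP-D3(BJ)/def2-SVP in the gas phase is 10.3 kcal/mol below the complex of the two partners, with C8-C6 at 1.93 Å (bond order 0.71), N5-C7 at 1.87 Å (0.74).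

One question is still open, the one about sequence. I have two new bonds at two different ends, one between two carbons and one between nitrogen and carbon. Does either of them run ahead? I let the whole path speak on this: along the path N5-C7 and C8-C6 change together.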